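`O=[C:1]1[O:10][C@@H:9]2[CH:5]=[CH:6][C@@:11]1(F)[CH:8]=[CH:2]2>>O=[C:1]=[O:10].F[c:11]1[cH:6][cH:5][cH:9][cH:2][cH:8]1`

`O=[C:1]1[O:10][C@@H:9]2[CH:5]=[CH:6][C@@:11]1(F)[CH:8]=[C:2]2c1ccco1>>O=[C:1]=[O:10].F[c:11]1[cH:6][cH:5][cH:9][c:2](-c2ccco2)[cH:8]1`

The two reactions shown share their class: either one, taken from left to right as drawn, is a retro-Diels-Alder loss of carbon dioxide from the bicyclic adduct of a 2-pyrone and an alkyne.

One change separates the two drawings: C2 bears a hydrogen in the hydrogen member and a 2-furyl group in the 2-furyl member. On the left-hand side of each reaction stands one bicyclic molecule. Its bridgeheads are C9, which carries a hydrogen, and C11, which carries the fluorine. Three bridges join them: O10 with the carbonyl carbon C1, and the two carbon bridges C6-C5 and C8-C2, each drawn as a double bond. On the right-hand side stand two molecules: carbon dioxide, built from C1, O10 and the carbonyl oxygen, and a benzene ring of C2, C5, C6, C8, C9 and C11, with the fluorine on C11.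

In both reactions, C11-C1 and C9-O10 are gone on the right. O10-C1 rises to a double bond. C11-C6, C11-C8, C5-C9 and C9-C2, drawn single on the left, are bonds of the benzene ring on the right, and so are C6-C5 and C8-C2, drawn double on the left. No new bond joins two atoms that were unbonded on the left.

On the left, the 2-furyl group sits on C2, an end of C9-C2 and C8-C2. It stands next to C9, an end of the broken C9-O10, and further off from C11, with C8 between. On the right, it sits on C2 of the benzene ring, next to C9 on one side and next to C8 on the other, with C8 between it and the fluorine-bearing C11.

One definition serves both members: right-hand side less left-hand side, taken between the separate, relaxed molecules of the two sides; only the level changes; the reaction energies stay electronic and in the gas phase; lower means more negative or less positive, and a lower member is named only where the two differ by more than 1.0 kcal/mol; structures are not part of the comparison: reactants and products are those optimised at B3LYP-D3(BJ)/def2-SVP for both levels.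

At B3LYP-D3(BJ)/def2-SVP the reaction energy of the hydrogen member is -53.5 kcal/mol and that of the 2-furyl member -51.0 kcal/mol; the difference comes to 2.5 kcal/mol, and the lower value belongs to the hydrogen member.

For the reaction energy at B3LYP-D3(BJ)/def2-TZVP the calculation returns -58.3 kcal/mol for the hydrogen member and -55.7 kcal/mol for the 2-furyl member, so that the hydrogen member lies 2.6 kcal/mol lower.

On paper, the 2-furyl member's reaction forwards and the hydrogen member's backwards add up to an exchange, whose energy is the 2-furyl member's reaction energy less the hydrogen member's.

On going from B3LYP-D3(BJ)/def2-SVP to B3LYP-D3(BJ)/def2-TZVP the reaction energy of the hydrogen member shifts by -4.8 kcal/mol, the one of the 2-furyl member by -4.7 kcal/mol; with its sign, the difference is +2.5 kcal/mol before and +2.6 kcal/mol after the change, 0.1 kcal/mol apart.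

For 326 pairs from 245 reactions of the class, signs aside, the median is 5.4 kcal/mol for a reaction energy's shift and 0.3 kcal/mol for a difference's change, and 0.5 kcal/mol bounds the change in eight pairs out of ten; a lower member is named at B3LYP-D3(BJ)/def2-SVP in 247 pairs; at B3LYP-D3(BJ)/def2-TZVP that member stays lower in 228, gives way in none, and the call is too close in 19; that count includes this pair.

For one more pair from the class, estimate the difference at B3LYP-D3(BJ)/def2-TZVP by the one at B3LYP-D3(BJ)/def2-SVP; eight times out of ten the two lie within 0.5 kcal/mol; the ranking is kept in 228 of 247 ranked pairs; single reaction energies are shifted at least twice as much, 5.4 kcal/mol against 0.3 kcal/mol in the median; agreement between the two settings is counted; the accuracy of either level is a separate matter.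

For this pair the rule is off by 0.1 kcal/mol, a miss within the 0.5 kcal/mol that covers eight pairs in ten; the hydrogen member stays the lower member, at B3LYP-D3(BJ)/def2-SVP and at B3LYP-D3(BJ)/def2-TZVP.

How often such an estimate holds was counted on some computed cases of the class; for further cases it may hold less often.

On the same geometries the more reliable ωB97M-V/def2-TZVP gives reaction energies of -48.9 kcal/mol for the hydrogen member and -46.9 kcal/mol for the 2-furyl member.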